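`[H]/N=[CH:7]\[N+:9]([C-:6]=C)=[CH:2]\C`

C6-C7 forms and C7-N9 breaks in the reaction `[H]/N=[CH:7]\[N+:9]([C-:6]=C)=[CH:2]\C>>[H]/N=[CH:7]\[C:6](=C)/[N:9]=[CH:2]\C`. The bonds that change in this step: a carbon-carbon bond forms and a carbon-nitrogen bond breaks; the members of its class, steps that start from one molecule, drawn from a public data set and recomputed here, share this pattern. In the steps of one class the same bonds change and the same ones share an atom; the members have at most 10 non-hydrogen atoms.

Drawn out atom by atom, the reactant is one neutral molecule with two formal charges on neighbouring atoms: N9 carries the plus, C6 the minus. N9 has three neighbours, all of them carbon. C7 is an imine carbon: it bears one hydrogen and a double bond to a nitrogen with its own hydrogen, and its single bond runs to N9. C2 is double-bonded to N9 and bears one hydrogen and a methyl group. C6 has two neighbours, N9 and a methylene end, to which it is double-bonded, and it carries no hydrogen. C6 and C7 both sit on N9, so C7 passes from one atom to the next one along. In the product, the new C6-C7 bond gives C6 a third neighbour, the imine unit of C7. N9 now bears two carbons, and neither N9 nor C6 carries a formal charge.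

The geometries come from B3LYP-D3(BJ)/def2-SVP; the barriers, electronic energies in the gas phase, count from the minimum at the reactant end of the path. From B3LYP-D3(BJ)/def2-SVP to ωB97M-V/def2-TZVP this step's barrier goes from 26.2 kcal/mol to 28.3 kcal/mol: by +2.1 kcal/mol. The 155 steps of its class computed alike show +0.3 kcal/mol in the median for that change, eight of ten between -5.1 kcal/mol and +6.3 kcal/mol: this step lies inside that span. The class's median move is small, +0.3 kcal/mol, so it is the allowance that counts; take the barrier at B3LYP-D3(BJ)/def2-SVP of a next step computed alike and add the median of its class; the barrier at ωB97M-V/def2-TZVP should lie within 6.0 kcal/mol of that: eight of ten or more of the counted steps lay inside. Taken as it is, this step's barrier at B3LYP-D3(BJ)/def2-SVP misses the one at ωB97M-V/def2-TZVP by 2.1 kcal/mol; the sum with the median, 26.5 kcal/mol, is 1.8 kcal/mol off, within the allowance. This step belongs to the 155 steps counted.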